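The bonds to be made and broken can be read off the reaction as drawn, `[CH3:3][OH:4].c1ccc(/[N:5]=[CH:9]/c2cccnc2)cc1>>[CH2:3]=[O:4].c1ccc([NH:5][CH2:9]c2cccnc2)cc1`: H3-C9 and H4-N5 form, while H3-C3 and O4-H4 break. As drawn, from left to right, this step is an uncatalysed transfer of two hydrogens from an alcohol to an imine. The alcohol is methanol, `[CH3:3][OH:4]`, with one carbon atom, C3, and one oxygen atom, O4. C3 carries three hydrogens; H3 is the one that reacts, and the other two stay on C3. O4 carries H4 and has C3 as its other neighbour. The imine, `[CH:9](=[N:5]\c1ccccc1)/c1cccnc1`, has a double bond between C9 and N5. N5 bears a phenyl ring and carries no hydrogen. C9 bears one hydrogen and a pyridine ring, joined through a ring carbon that is separated from the ring nitrogen by one further carbon. Neither ring holds a labelled atom, and no bond of either ring is made or broken. All four species are neutral as drawn. The two hydrogens sit on neighbouring atoms in methanol, H3 on C3 and H4 on O4, and the two atoms that receive them, C9 and N5, are neighbours as well. C3-O4 rises to a double bond, which gives formaldehyde, `[CH2:3]=[O:4]`. C9-N5 drops to a single bond. The new nitrogen compound, `c1ccc([NH:5][CH2:9]c2cccnc2)cc1`, is a secondary amine: N5 now bears the phenyl ring, C9 and the former H4, and C9 is a methylene carbon that bears the former H3, its original hydrogen, N5 and the pyridine ring. On geometries from B3LYP-D3(BJ)/def2-SVP throughout: electronic energies in the gas phase, with barriers from the separated molecules. 20.1 kcal/mol at B3LYP-D3(BJ)/def2-SVP, 30.7 kcal/mol at ωB97M-V/def2-TZVP: this step's barrier moves by +10.6 kcal/mol between the two. Its class, 50 steps computed alike, has a median of +10.6 kcal/mol for that change, with eight of ten from +10.3 kcal/mol to +12.3 kcal/mol: this step lies inside that span. Add the class's median to a barrier at B3LYP-D3(BJ)/def2-SVP: in eight of ten or more of these steps the sum lay within 1.7 kcal/mol of the barrier at ωB97M-V/def2-TZVP; on a next step of the class allow for as much. For this step too the sum came within the allowance: 30.7 kcal/mol, 0.0 kcal/mol from its barrier at ωB97M-V/def2-TZVP; taken as it is, the barrier at B3LYP-D3(BJ)/def2-SVP misses that at ωB97M-V/def2-TZVP by 10.6 kcal/mol; this step is itself among the 50 steps counted.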